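`Brc1ccc([C:2]#[CH:7])cc1.C[B:1](C)[Cl:4]`

The bonds C7-B1, C2-Cl4 and B1-Cl4 are the ones to settle in `Brc1ccc([C:2]#[CH:7])cc1.C[B:1](C)[Cl:4]>>C[B:1](C)/[CH:7]=[C:2](/c1ccc(Br)cc1)[Cl:4]`.

The step drawn here, read from left to right, is a haloboration of an alkyne, boron and the halogen adding to one side over four centres.

What stands on the left? `[CH:7]#[C:2]c1ccc(Br)cc1` is a terminal alkyne. C7 and C2 are joined by a triple bond; C7 carries one hydrogen, and C2 carries a benzene ring with a bromine para to C2. The second molecule, `C[B:1](C)[Cl:4]`, is chlorodimethylborane: B1 carries two methyl groups and Cl4.

What happens to each of the three bonds? C7-B1 forms, joining boron to the carbon that bears the hydrogen. C2-Cl4 forms at the carbon that bears the ring. B1-Cl4 breaks, and Cl4 passes from B1 to C2. Between C7 and C2, the triple bond of the left side is drawn as a double bond on the right.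

What stands on the right? One molecule, `C[B:1](C)/[CH:7]=[C:2](\[Cl:4])c1ccc(Br)cc1`, a chloroalkene that bears a dimethylboryl group. The three carbon neighbours of B1 are the two methyl carbons and C7. Across the double bond, B1 and Cl4 are drawn cis to each other, and the hydrogen on C7 is drawn cis to the ring.

The energies are electronic, in the gas phase; the geometries come from B3LYP-D3(BJ)/def2-SVP and stay the same at both levels; each reaction energy is taken between the separate, relaxed molecules of the two sides.

From B3LYP-D3(BJ)/def2-SVP to ωB97M-V/def2-TZVP this step's reaction energy goes from -14.7 kcal/mol to -11.2 kcal/mol; that is a shift of +3.5 kcal/mol.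

Within the class, over 62 counted steps, the median shift is +3.8 kcal/mol and eight of ten fall between +2.6 kcal/mol and +4.3 kcal/mol; this step, one of those counted, lies inside that span.

With a further step of this class in hand, add 3.8 kcal/mol to the value at B3LYP-D3(BJ)/def2-SVP, and the result estimates that step's reaction energy at ωB97M-V/def2-TZVP; 1.2 kcal/mol is the margin (how far that span reaches from its median); such a margin covers the move from one level to the other and says nothing of the error left at the second.

For this step the rule yields -14.7 kcal/mol plus 3.8 kcal/mol, that is -10.9 kcal/mol, against -11.2 kcal/mol at ωB97M-V/def2-TZVP, 0.3 kcal/mol away, inside the margin.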